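`[H]/N=[C:4](/C/C(=N\[H])[C:8](N)=[O:1])[CH3:3]`

The bonds of this step change in a ring of four atoms at the saddle point, C3, C4, O1 and C8, and the reaction as drawn is `[H]/N=[C:4](/C/C(=N\[H])[C:8](N)=[O:1])[CH3:3]>>[H]/N=[C:4]1/C/C(=N\[H])[C:8](N)([CH3:3])[O:1]1`. The steps classed with this one are steps that start from one molecule, taken from two public data sets and computed anew; they share one pattern of bonds with it: a carbon-carbon bond forms, a carbon-oxygen bond forms, a carbon-carbon bond breaks and a carbon-oxygen double bond becomes a single bond. Of a structure only the changing bonds, and which of them have an atom in common, decide on membership; 10 non-hydrogen atoms is the largest member's size. The reactant is an open chain of five carbon atoms, with the methyl carbon C3 at one end, bonded to C4. C4 carries an imine group and is joined through a methylene carbon to a second imine carbon, which is bonded in turn to C8. C8 is the carbonyl carbon of a primary amide: it carries O1 by a double bond, and an amino group. Both imine groups are drawn with a hydrogen on nitrogen. In the step, C3-C4 breaks and C3-C8 forms, while C8-O1 drops to a single bond and C4-O1 forms. The new bond from O1 to C4 closes a ring of five atoms in the product: C4, the methylene carbon, the second imine carbon, C8 and O1. C4 now bears O1 where the methyl group stood. C8 now bears the methyl group beside the amino group and O1, and has four single bonds. In this class one molecule passes through the saddle point; its barriers here are measured from the minimum at the reactant end of the path, at B3LYP-D3(BJ)/def2-SVP, gas phase, on that level's own geometries and harmonic frequencies. No vibration is ever at rest; what all of them keep at absolute zero is the zero-point energy, and its change enters the barrier. This step's barrier: 84.3 kcal/mol in electronic energy, 81.4 kcal/mol with zero-point energy; the correction is -2.9 kcal/mol. The class is counted over 118 steps: their median correction is -2.3 kcal/mol, and four in five of them fall between -3.8 kcal/mol and -1.5 kcal/mol; the step told here lies inside that range. On a further step of the class take 2.3 kcal/mol off the electronic barrier and keep a margin of 1.5 kcal/mol: that held in at least four of five counted steps. Here: 82.0 kcal/mol with the median correction, 81.4 kcal/mol by the calculation: 0.6 kcal/mol apart, inside the margin.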